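`CC/[N:4]=[C:5](\COC)[N:8](C)[C:7](C)=O>>CC[N:4](/[C:5](COC)=[N:8]/C)[C:7](C)=O`

`CC/[N:4]=[CH:5]/[N:8](C)[C:7](C)=O>>CC[N:4](/[CH:5]=[N:8]/C)[C:7](C)=O`

Each of the two reactions drawn here, read from left to right, is a 1,3-shift of an acyl group between the two nitrogens of an amidine.

One group separates the two structures: C5 carries a methoxymethyl group in the methoxymethyl member and a hydrogen atom in the hydrogen member. The rest of the two drawings is the same. Each starting molecule is an amidine with C5 as its central carbon, bonded to both N4 and N8. N4 bears an ethyl group and is drawn with a double bond to C5. N8 bears a methyl group and an acetyl group, attached through the carbonyl carbon C7. In both reactions the bond C7-N8 breaks and the new bond C7-N4 forms, which passes the acetyl group from one nitrogen to the other. In the same step, N8-C5 rises to a double bond and C5-N4 drops to a single bond. C5 itself makes no new bond and loses none to another atom, and the changed group stays on it from start to finish, right next to N4 and N8, the two atoms that exchange the acetyl group. Each product is again an amidine, now with the ethyl and acetyl groups both on N4, the methyl group alone on N8, and the double bond between C5 and N8.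

The barriers are given in electronic energy, in the gas phase; both members' barriers are counted from the reactant at its lowest located minimum; one set of geometries, from B3LYP-D3(BJ)/def2-SVP, serves both levels; no lower barrier is named where the two lie within 1.0 kcal/mol. At B3LYP-D3(BJ)/def2-SVP one finds a barrier of 30.8 kcal/mol for the methoxymethyl member and of 40.8 kcal/mol for the hydrogen member: the two lie 10.0 kcal/mol apart, and the methoxymethyl member has the lower barrier. At ωB97M-V/def2-TZVP the barrier is 31.9 kcal/mol for the methoxymethyl member and 41.6 kcal/mol for the hydrogen member; between the two lies a gap of 9.7 kcal/mol, the methoxymethyl member being the lower. The methoxymethyl member's barrier moves by +1.1 kcal/mol from B3LYP-D3(BJ)/def2-SVP to ωB97M-V/def2-TZVP, the hydrogen member's by +0.8 kcal/mol; taken as the hydrogen member's barrier less the methoxymethyl member's, the gap is +10.0 kcal/mol at B3LYP-D3(BJ)/def2-SVP and +9.7 kcal/mol at ωB97M-V/def2-TZVP, a move of 0.3 kcal/mol. Among 71 counted pairs that 64 reactions of the class form, the median size of a barrier's move is 1.6 kcal/mol, that of a gap's move 0.7 kcal/mol; 1.9 kcal/mol or less is the move of eight gaps in ten; 50 of the pairs have a gap that is called at B3LYP-D3(BJ)/def2-SVP: at ωB97M-V/def2-TZVP the order is kept in 39 of these, turned round in none and too close to call in 11; the count takes in this pair too. With a further pair of the class in view, take the gap at B3LYP-D3(BJ)/def2-SVP as the estimate of the gap at ωB97M-V/def2-TZVP, usually to within 1.9 kcal/mol; a barrier by itself moves by 1.6 kcal/mol in the median, at least twice as far as a gap (0.7 kcal/mol); none of these numbers says how accurate either level is. Here the gap moves by 0.3 kcal/mol, which is within the allowance of 1.9 kcal/mol; the pair's order holds: the methoxymethyl member has the lower barrier at B3LYP-D3(BJ)/def2-SVP and at ωB97M-V/def2-TZVP.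

How often such an estimate holds was counted on some computed cases of the class; for further cases it may hold less often.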